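`C[SiH2:7][CH2:6]/[CH:1]=[CH:8]/c1ccc(F)cc1>>C[SiH2:7][C@H:8](c1ccc(F)cc1)[CH:1]=[CH2:6]`

`C[SiH2:7][CH2:6]/[CH:1]=[CH:8]/c1cccc(Cl)c1>>C[SiH2:7][C@@H:8](c1cccc(Cl)c1)[CH:1]=[CH2:6]`

The two reactions drawn here belong to one class: read from left to right, each is a 1,3-silyl shift of an allylsilane.

The 4-fluorophenyl member and the 3-chlorophenyl member share one skeleton. A silicon atom, Si7, carries a methyl group and two hydrogens and is joined to the methylene carbon C6. C6 is bonded to C1, and C1 is joined by a double bond to C8, which bears a hydrogen and an aromatic ring. In both reactions the Si7-C6 bond breaks and the Si7-C8 bond forms. C1-C8 drops to a single bond, and C6-C1 rises to a double bond. The one group that is changed is the substituted phenyl group, which sits directly on C8, an atom that gains a bond. In the 4-fluorophenyl member, fluorine stands on the ring carbon opposite the one attached to C8. In the 3-chlorophenyl member, chlorine stands on a ring carbon two positions away from the one attached to C8. Each product is again an allylsilane: C8 holds Si7, the phenyl group, a hydrogen and C1, and C6 is now a terminal methylene carbon. These four different groups make C8 a stereocentre in each product.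

Electronic energy and the gas phase hold for every barrier here; both levels are asked on one set of geometries, optimised at B3LYP-D3(BJ)/def2-SVP; gaps of 1.0 kcal/mol or less are left uncalled; the two barriers have one kind of zero: the reactant at its lowest located minimum.

At M06-2X/def2-TZVP the calculation gives 45.3 kcal/mol for the 4-fluorophenyl member and 46.4 kcal/mol for the 3-chlorophenyl member, a gap of 1.1 kcal/mol with the 4-fluorophenyl member as the lower.

The 4-fluorophenyl member's barrier stands at 47.1 kcal/mol and the 3-chlorophenyl member's at 48.2 kcal/mol at ωB97M-V/def2-TZVP; the gap is 1.1 kcal/mol, and the lower barrier is the 4-fluorophenyl member's.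

The 4-fluorophenyl member's barrier moves by +1.8 kcal/mol from M06-2X/def2-TZVP to ωB97M-V/def2-TZVP, the 3-chlorophenyl member's by +1.8 kcal/mol: taken as the 3-chlorophenyl member's barrier less the 4-fluorophenyl member's, the gap is +1.1 kcal/mol before the change and after, no move to the tenth.

Across 245 counted pairs of 186 reactions in this class, by size, the median move is 1.4 kcal/mol for a barrier and 0.2 kcal/mol for a gap, and eight gaps of ten move by 0.6 kcal/mol or less; counted over the 153 pairs whose gap is called at M06-2X/def2-TZVP: the same order at ωB97M-V/def2-TZVP in 140, the other order in none, too close to call in 13; this pair is among those counted.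

Should a further pair of this class come up, take the gap at M06-2X/def2-TZVP as the estimate of the gap at ωB97M-V/def2-TZVP, usually to within 0.6 kcal/mol; a barrier by itself moves by 1.4 kcal/mol in the median, at least twice as far as a gap (0.2 kcal/mol); how true either level is lies outside these numbers.

This pair's gap moves by 0.0 kcal/mol, within the 0.6 kcal/mol that eight of ten keep; the order of the two holds, with the 4-fluorophenyl member the lower at M06-2X/def2-TZVP as at ωB97M-V/def2-TZVP.

How often such an estimate holds was counted on some computed cases of the class; for further cases it may hold less often.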